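What becomes of the atoms in this step, and how large is the correction to its barrier? Begin with what sits on the reacting atoms in the drawing: `[H]/N=[C:4](\N/[N:7]=[C:8](/C)O)[NH2:5]>>[H]/N=[C:4]1\N[N:7]1[C:8](C)(O)[NH2:5]`. The steps of one class all share one pattern of changing bonds between the same elements; in this step two carbon-nitrogen bonds form, a carbon-nitrogen bond breaks and a carbon-nitrogen double bond becomes a single bond; the members are steps that start from one molecule, taken from a public data set and computed anew. For the class it counts which bonds change and which of them share an atom, nothing else in the molecule; no member has more than 10 non-hydrogen atoms.

The reactant is an open chain. In it, C4 carries a doubly bonded imine nitrogen, the amino nitrogen N5, and a linking nitrogen with one hydrogen that ties it to N7. N7 bears no hydrogen and is doubly bonded to C8, and C8 carries a methyl group and a hydroxyl group. Four atoms take part in the change: C4, N5, N7 and C8. At the saddle point they form a ring of four atoms. C4-N5 breaks and C8-N5 forms, which puts the amino group on C8. C8-N7 drops to a single bond. C4-N7 forms as well. In the product, C4, N7 and the linking nitrogen make a ring of three atoms, with the imine nitrogen on C4 outside it. C8 now has four single bonds, to the methyl group, the hydroxyl group, N5 and N7.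

Measured from the minimum at the reactant end of the path, the two barriers share one level, B3LYP-D3(BJ)/def2-SVP in the gas phase, which also gave geometries and harmonic frequencies; in this class one molecule passes through the saddle point. The zero-point energy is the vibrational energy left at absolute zero; the saddle point's share less the starting point's is added to the electronic barrier. In electronic energy the barrier is 76.4 kcal/mol, with zero-point energy 74.8 kcal/mol: this step's correction comes to -1.6 kcal/mol. In the 97 steps counted for this class the median correction is -1.9 kcal/mol, four in five from -3.4 kcal/mol to -1.0 kcal/mol; this step's correction lies inside that range. A margin of 1.5 kcal/mol around the electronic barrier less 1.9 kcal/mol took in at least four in five of these steps: keep it for a further step. On this step the rule predicts 74.5 kcal/mol, the calculation finds 74.8 kcal/mol, 0.3 kcal/mol away, inside the margin.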